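Here is the step on our board today: `Fc1ccccc1[C:1]#[N+:6][S-:2].c1csc([CH:9]=[CH2:7])n1>>Fc1ccccc1[C:1]1=[N:6][S:2][C@H:9](c2nccs2)[CH2:7]1`. Let us read the structures slowly. C1 carries a benzene ring with a fluorine on the position next to the point of attachment, and C1 is joined to N6, which is joined to S2. On the partner, C9 bears one hydrogen and is bonded to the ring carbon between the sulfur and the nitrogen of a five-membered ring. C7 is a methylene end.

As drawn, from left to right, this step is a 1,3-dipolar cycloaddition of a nitrile sulfide to an alkene.

Two bonds form, C1-C7 and S2-C9. C7-C9 drops to a single bond. C1-N6 is drawn triple on the left and double on the right. The product carries a new five-membered ring.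

So we have some questions to put on the board. How high is the saddle point between these two molecules? When we say "the barrier", which number do we mean? In which direction does that number move as we go from one kind of energy to the next? And where does the path end?

We fix our footing now: unless something else is named, an energy here is an electronic energy at ωB97M-V/def2-TZVP on geometries from B3LYP-D3(BJ)/def2-SVP in the gas phase, and a barrier is counted from the separated molecules. For the saddle point itself, the calculation gives a barrier in electronic energy above the separated molecules at ωB97M-V/def2-TZVP//B3LYP-D3(BJ)/def2-SVP in the gas phase that comes to 7.7 kcal/mol. This is our starting line.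

Now we walk through the kinds of energy one at a time. Zero-point energy comes next, and with it we write down a barrier in electronic energy with zero-point energy above the separated molecules at ωB97M-V/def2-TZVP//B3LYP-D3(BJ)/def2-SVP in the gas phase that comes to 8.4 kcal/mol. Going from electronic energy to electronic energy with zero-point energy at B3LYP-D3(BJ)/def2-SVP in the gas phase moves the barrier, counted from the separated molecules, by 0.8 kcal/mol, which counts as about the same.

Enthalpy is the next entry on the board, with a barrier in enthalpy above the separated molecules at ωB97M-V/def2-TZVP//B3LYP-D3(BJ)/def2-SVP in the gas phase that comes to 8.1 kcal/mol. Going from electronic energy to enthalpy at B3LYP-D3(BJ)/def2-SVP in the gas phase moves the barrier, counted from the separated molecules, by 0.5 kcal/mol, which counts as about the same.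

The free energy of activation is the free energy of the saddle point minus that of the separated molecules, the quantity whose exponential enters a rate constant. With harmonic modes, the calculation arrives at a barrier in free energy (harmonic, 1 atm) above the separated molecules at ωB97M-V/def2-TZVP//B3LYP-D3(BJ)/def2-SVP in the gas phase that comes to 20.8 kcal/mol. Going from electronic energy to free energy (harmonic, 1 atm) at B3LYP-D3(BJ)/def2-SVP in the gas phase raises the barrier, counted from the separated molecules, by 13.2 kcal/mol.

Next we change the treatment of the low modes, and the board now carries a barrier in free energy (low modes after Grimme, 1 atm) above the separated molecules at ωB97M-V/def2-TZVP//B3LYP-D3(BJ)/def2-SVP in the gas phase that comes to 22.3 kcal/mol. Going from electronic energy to free energy (low modes after Grimme, 1 atm) at B3LYP-D3(BJ)/def2-SVP in the gas phase raises the barrier, counted from the separated molecules, by 14.7 kcal/mol.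

The last change is the standard state. With harmonic modes we now write a barrier in free energy (harmonic, 1 M) above the separated molecules at ωB97M-V/def2-TZVP//B3LYP-D3(BJ)/def2-SVP in the gas phase that comes to 18.9 kcal/mol. With the low modes after Grimme we write a barrier in free energy (low modes after Grimme, 1 M) above the separated molecules at ωB97M-V/def2-TZVP//B3LYP-D3(BJ)/def2-SVP in the gas phase that comes to 20.4 kcal/mol.

Where does the step lead? The path ends with a -29.4 kcal/mol reaction energy in electronic energy between the minima at the two ends of the path at B3LYP-D3(BJ)/def2-SVP in the gas phase. The step closes with a -40.6 kcal/mol reaction energy in electronic energy between the minima at the two ends of the path at ωB97M-V/def2-TZVP//B3LYP-D3(BJ)/def2-SVP in the gas phase.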